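`C[C:5]#[N+:8][CH2-:2].COC(OC)[C:4](C)=[CH2:6]>>COC(OC)[C@@:4]1(C)[CH2:2][N:8]=[C:5](C)[CH2:6]1`

`C[C:5]#[N+:8][CH2-:2].COC(=O)C[C:4](C)=[CH2:6]>>COC(=O)C[C@@:4]1(C)[CH2:2][N:8]=[C:5](C)[CH2:6]1`

Read from left to right, both reactions drawn here are of one class: each is a 1,3-dipolar cycloaddition of a nitrile ylide to an alkene.

Common to both reactions is the nitrile ylide, a chain of three atoms: C2 is a methylene end with a formal negative charge, N8 bears a formal positive charge and a triple bond to C5, and C5 carries a methyl group. Common as well is the core of the alkene: C6 is a terminal methylene carbon, double-bonded to C4, and C4 carries a methyl group. In both reactions two bonds form, C5-C6 and C2-C4, and none breaks as drawn; C6-C4 drops to a single bond and C5-N8 to a double bond. The one group that is changed sits on C4, an atom that gains a bond. In the dimethoxymethyl member it is a carbon bearing one hydrogen and two methoxy groups, bonded directly to C4. In the (methoxycarbonyl)methyl member it is a methylene carbon bonded to C4 and to the carbonyl carbon of a methyl ester. Each product is a five-membered ring with one nitrogen and one carbon-nitrogen double bond. In that ring, N8 stands between C2 and C5, and C4 stands between C2 and C6, with four carbon neighbours: C2, C6, its methyl group and the attached carbon of the changed group.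

One set of geometries, from B3LYP-D3(BJ)/def2-SVP, serves both kinds of energy, and the harmonic frequencies come from there too; all barriers here come from one level, B3LYP-D3(BJ)/def2-SVP, in the gas phase; the zero of both barriers is the separated molecules; at 1.0 kcal/mol or less a gap counts as too close to call; to get the zero-point-corrected energy, the harmonic vibrations' zero-point energy is added to the electronic energy.

In electronic energy one finds a barrier of 3.4 kcal/mol for the dimethoxymethyl member and of 5.1 kcal/mol for the (methoxycarbonyl)methyl member: the dimethoxymethyl member has the lower barrier, by 1.7 kcal/mol.

The barriers in the zero-point-corrected energy are 4.3 kcal/mol for the dimethoxymethyl member and 6.1 kcal/mol for the (methoxycarbonyl)methyl member: the dimethoxymethyl member has the lower barrier, by 1.8 kcal/mol.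

From electronic energy to the zero-point-corrected energy the dimethoxymethyl member's barrier moves by +0.9 kcal/mol and the (methoxycarbonyl)methyl member's by +1.0 kcal/mol; the gap, the (methoxycarbonyl)methyl member's barrier less the dimethoxymethyl member's, goes from +1.7 kcal/mol to +1.8 kcal/mol: a move of 0.1 kcal/mol.

Taking the counted pairs of the class together, 35 pairs of 53 reactions, the sizes of the moves have these medians: 1.3 kcal/mol for a barrier, 0.1 kcal/mol for a gap; for eight of ten gaps the move is 0.3 kcal/mol or less; 23 of the pairs have a gap that is called in electronic energy: in the zero-point-corrected energy the order is kept in 23 of these, turned round in none and too close to call in none; this pair is among those counted.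

When a further pair of the class is taken up, the estimate of the gap in the zero-point-corrected energy is the gap in electronic energy, to within 0.3 kcal/mol in eight cases of ten; a barrier by itself moves by 1.3 kcal/mol in the median, at least twice as far as a gap (0.1 kcal/mol); these numbers leave aside how near the harmonic treatment comes to the truth.

For this pair the gap's move is 0.1 kcal/mol: within the 0.3 kcal/mol that covers eight cases of ten; the pair's order holds: the dimethoxymethyl member has the lower barrier in electronic energy and in the zero-point-corrected energy.

How often such an estimate holds was counted on some computed cases of the class; for further cases it may hold less often.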